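`CC(C)(C)O[C:7](/[CH:4]=[N:8]/C)=[N+:3]=[N-:2]>>CC(C)(C)O[c:7]1[cH:4][n:8](C)[n:2][n:3]1`

`C/[N:8]=[CH:4]/[CH:7]=[N+:3]=[N-:2]>>C[n:8]1[cH:4][cH:7][n:3][n:2]1`

Read from left to right, both reactions drawn here are of one class: each is a ring closure of an alpha-diazoimine to a 1,2,3-triazole.

One change separates the two structures: C7 carries a tert-butoxy group, bound through its oxygen, in the tert-butoxy member and a hydrogen in the hydrogen member. The rest of the drawing is the same. Each reactant is an open chain: a methyl group on N8, N8 double-bonded to C4, C4 bearing a hydrogen and singly bonded to C7, and C7 double-bonded to N3, which is double-bonded to N2. N3 has the formal plus charge, N2 the formal minus. In both members N8-N2 forms and closes the ring; nothing is drawn as breaking. Written with alternating double bonds in the ring, N8-C4 and C7-N3 drop to single bonds and C4-C7 rises to a double bond. The changed group stands on C7, which is at neither end of N8-N2: C7 is two bonds from N8 by way of C4 and two bonds from N2 by way of N3. C7 is itself one end of C4-C7. Each product is a neutral triazole, with a five-membered ring of three nitrogens and two carbons. The methyl group stays on N8, C4 keeps its hydrogen, and C7 keeps the tert-butoxy group in one product and the hydrogen in the other.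

The numbers compared are electronic energies at B3LYP-D3(BJ)/def2-SVP; one set of geometries, from the gas phase, serves both media; at 1.0 kcal/mol or less a gap counts as too close to call; either member's barrier starts from the reactant at its lowest located minimum.

In the gas phase, the tert-butoxy member has a barrier of 6.1 kcal/mol and the hydrogen member one of 7.9 kcal/mol; the tert-butoxy member's is the lower by 1.8 kcal/mol.

In a conductor-like polarizable continuum model of toluene one finds a barrier of 6.1 kcal/mol for the tert-butoxy member and of 8.2 kcal/mol for the hydrogen member: the two lie 2.1 kcal/mol apart, and the tert-butoxy member has the lower barrier.

Going from the gas phase to the conductor-like model of toluene, the barrier of the tert-butoxy member moves by 0.0 kcal/mol, that of the hydrogen member by +0.3 kcal/mol: the gap (the hydrogen member's barrier less the tert-butoxy member's) goes from +1.8 kcal/mol to +2.1 kcal/mol and so moves by 0.3 kcal/mol.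

Over 31 counted pairs, made of 31 reactions of this class, a barrier's move has a median size of 0.3 kcal/mol, a gap's move one of 0.3 kcal/mol, and eight of ten gaps move by no more than 0.5 kcal/mol; among the 18 pairs with a called gap in the gas phase the order is the same in the conductor-like model of toluene for 17, the other way round for none and too close to call for 1; the count takes in this pair too.

When a further pair of the class is taken up, carry the gap over from the gas phase to the conductor-like model of toluene unchanged and allow 0.5 kcal/mol, which covers eight cases of ten; a barrier by itself moves by 0.3 kcal/mol in the median, no further than a gap (0.3 kcal/mol); these numbers leave aside how near the continuum model comes to the truth.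

The gap of this pair moves by 0.3 kcal/mol, which lies within the 0.5 kcal/mol that covers eight cases of ten; the order of the two holds, with the tert-butoxy member the lower in the gas phase as in the conductor-like model of toluene.

How often such an estimate holds was counted on some computed cases of the class; for further cases it may hold less often.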